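`CC(C)/[CH:7]=[S+:3]/[O-:8].C[C:6](c1ccoc1)=[CH2:9]>>CC(C)[C@@H:7]1[S:3][O:8][C@@:6](C)(c2ccoc2)[CH2:9]1`

`CC(C)/[CH:7]=[S+:3]/[O-:8].CC[C:6](C)=[CH2:9]>>CC[C@@:6]1(C)[O:8][S:3][C@H:7](C(C)C)[CH2:9]1`

One class holds both reactions shown: taken from left to right as drawn, either one is a 1,3-dipolar cycloaddition of a sulfine (a thiocarbonyl oxide) to an alkene.

Same in both reactions: the left-hand side holds the sulfine, with C7 carrying an isopropyl group and double-bonded to S3, and S3 bonded to O8, plus an alkene whose C6 carries a methyl group and is double-bonded to the methylene end C9. The right-hand side of each is a single molecule built on a five-membered ring, running C7, S3, O8, C6, C9 and back to C7. Two bonds form, the same two in both members: C7-C9 and O8-C6. C7-S3 drops to a single bond, and C9-C6 drops to a single bond. The formal charges on S3 and O8 are gone on the right-hand side. The one changed group sits on C6: the 3-furyl member has a 3-furyl group there, the ethyl member an ethyl group. C6 is itself an atom whose bonds change, so the group stands directly on a reacting atom, with C9 next to it. On the left-hand side it is attached to the alkene carbon C6; on the right-hand side it is attached to the ring carbon C6, which now also bears O8.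

For both members the reaction energy is taken between the separate, relaxed molecules of the two sides, right-hand side less left-hand side; what is compared throughout is the electronic reaction energy at B3LYP-D3(BJ)/def2-SVP; in the solvent model no structure is relaxed again: reactants and products stand as optimised in the gas phase; reaction energies are ranked with their signs, the more negative being the lower, and not ranked at 1.0 kcal/mol or less apart.

The reaction energies in the gas phase are -43.8 kcal/mol (the 3-furyl member) and -47.0 kcal/mol (the ethyl member), so that the ethyl member lies 3.2 kcal/mol lower.

In a conductor-like polarizable continuum model of toluene the reaction energy of the 3-furyl member is -42.0 kcal/mol and that of the ethyl member -45.4 kcal/mol: the ethyl member is lower in reaction energy by 3.4 kcal/mol.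

The difference, the ethyl member's reaction energy less the 3-furyl member's, is itself a reaction energy: that of a formal exchange, the ethyl member's reaction run forwards and the 3-furyl member's run backwards.

Between the gas phase and the conductor-like model of toluene the shifts in reaction energy are +1.8 kcal/mol for the 3-furyl member, +1.6 kcal/mol for the ethyl member; the difference was -3.2 kcal/mol and becomes -3.4 kcal/mol: a change of 0.2 kcal/mol.

For this class the count runs over 480 pairs, which draw on 376 reactions: 0.3 kcal/mol is the median size of a difference's change, 1.8 kcal/mol that of a reaction energy's shift; in eight pairs out of ten the change is 0.5 kcal/mol or less; a lower member can be named in the gas phase in 374 pairs: in the conductor-like model of toluene the same member is lower in 364, the other in none, and the call is too close in 10; this pair is part of that count.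

Given a further pair from this class, carry the difference in the gas phase over unchanged; eight times out of ten the difference in the conductor-like model of toluene lies within 0.5 kcal/mol of that; the lower member stays the lower in 364 of 374 pairs that can be ranked; one reaction energy alone shifts by 1.8 kcal/mol in the median, at least double the 0.3 kcal/mol of a difference; the accuracy of the continuum model is not what these counts test.

The rule, applied to this pair, misses by 0.2 kcal/mol, within the 0.5 kcal/mol allowed; the ethyl member stays the lower member, in the gas phase and in the conductor-like model of toluene.

How often such an estimate holds was counted on some computed cases of the class; for further cases it may hold less often.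

The def2-SVP basis is too small for the bonds of oxidised sulfur. For steps of this kind the more reliable ωB97M-V/def2-TZVP puts the gas-phase reaction energy about 8 kcal/mol higher than B3LYP-D3(BJ)/def2-SVP does.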